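Take the drawing first. In `CO[C:4](OC)=[C:1]=O` you see two methoxy groups on C4, and C4 is double-bonded to C1, which carries the oxygen. In `C[C:3]#[CH:9]` a methyl group sits on C3, and C9 carries only a hydrogen. So the two ends of the triple bond differ, and you have a choice: which end goes to C1?

There are two answers. On the substituted carbon to carbonyl carbon path, `CO[C:4](OC)=[C:1]=O.C[C:3]#[CH:9]>>CO[C:4]1(OC)[C:1](=O)[C:3](C)=[CH:9]1`, C1-C3 forms and C4-C9 forms. On the unsubstituted carbon to carbonyl carbon path, `CO[C:4](OC)=[C:1]=O.C[C:3]#[CH:9]>>CO[C:4]1(OC)[C:1](=O)[CH:9]=[C:3]1C`, C1-C9 forms and C4-C3 forms. On both paths C4-C1 drops to a single bond and C3-C9 drops from a triple to a double bond. The products as drawn are `CO[C:4]1(OC)[CH:9]=[C:3](C)[C:1]1=O`, with the methyl-bearing C3 joined to C1, and `CO[C:4]1(OC)[C:1](=O)[CH:9]=[C:3]1C`, with C3 joined to C4. Each holds a four-membered ring.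

What would you expect from the structures alone? The forecaster reasoned that C1 would be the electrophilic site. It thought that the bond to C1 would run well ahead of the bond to C4. The forecaster argued that the alkyne carbon bonding to C1 would therefore decide the matter. Positive charge should then build on the alkyne carbon left without a bond to C1. A bond from C9 to C1 would leave that charge on C3, where the methyl group should stabilise it. A bond from C3 to C1 would leave it unstabilised on the bare C9. The forecaster reasoned that placing the methyl group beside C4 would carry a cost. The forecaster expected that the unsubstituted carbon to carbonyl carbon path would have the lower barrier, with that cost trimming the gap.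

What follows is electronic energy at ωB97M-V/def2-TZVP on geometries from B3LYP-D3(BJ)/def2-SVP in the gas phase wherever nothing else is named, with each barrier counted from the separated molecules. As for the ordering of the two barriers, the blind forecast that the unsubstituted carbon to carbonyl carbon path would have the lower barrier holds: the barrier in electronic energy above the separated molecules at ωB97M-V/def2-TZVP//B3LYP-D3(BJ)/def2-SVP in the gas phase on the substituted carbon to carbonyl carbon path, 14.7 kcal/mol, is higher than that on the unsubstituted carbon to carbonyl carbon path, 13.0 kcal/mol. The blind forecast of 3.0 kcal/mol for the gap by which the unsubstituted carbon to carbonyl carbon path would lie below the other, both barriers taken in electronic energy above the separated molecules at ωB97M-V/def2-TZVP//B3LYP-D3(BJ)/def2-SVP in the gas phase, came out 1.3 kcal/mol too large, which counts as a hit.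

Put as a single gap, the barrier in electronic energy above the separated molecules at ωB97M-V/def2-TZVP//B3LYP-D3(BJ)/def2-SVP in the gas phase of the unsubstituted carbon to carbonyl carbon path lies 1.7 kcal/mol below that of the substituted carbon to carbonyl carbon path. The unsubstituted carbon to carbonyl carbon path is favoured over the substituted carbon to carbonyl carbon path, of the paths computed.

What about the product side? The calculation has a reaction energy of -59.4 kcal/mol in electronic energy between the separate, relaxed molecules of the two sides at ωB97M-V/def2-TZVP//B3LYP-D3(BJ)/def2-SVP in the gas phase on the substituted carbon to carbonyl carbon path. Its rival comes to a reaction energy of -60.4 kcal/mol in electronic energy between the separate, relaxed molecules of the two sides at ωB97M-V/def2-TZVP//B3LYP-D3(BJ)/def2-SVP in the gas phase on the unsubstituted carbon to carbonyl carbon path.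

Now go back to the saddle points and ask what sets them apart. Bond orders are Wiberg bond orders in the IAO basis and charges are IAO charges, at B3LYP-D3(BJ)/def2-SVP. The transition state is early in both paths. The two paths are about the same in the mean share of their change in bond order that the two forming bonds have made and the charge on C1, all at the transition state.

So what differs? Begin with how evenly the two new bonds move. The synchronicity at the transition state of the unsubstituted carbon to carbonyl carbon path, 0.37, is smaller than that at the transition state of the substituted carbon to carbonyl carbon path, 0.43. Which new bond has moved the furthest on each path? At the transition state of the substituted carbon to carbonyl carbon path, C1-C3 is further along than C4-C9, and at the transition state of the unsubstituted carbon to carbonyl carbon path, C1-C9 is further along than C4-C3.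

Where do the charges sit on the alkyne carbons and on C4? The optimised structure shows a charge of 0.22 e on C4 at the transition state of the substituted carbon to carbonyl carbon path, a charge of 0.03 e on C3 and a charge of -0.15 e on C9. The rival saddle point shows a charge of 0.20 e on C4 at the transition state of the unsubstituted carbon to carbonyl carbon path, a charge of -0.20 e on C9 and a charge of 0.07 e on C3.

Finally, set this beside the barriers you have already met: the barrier in electronic energy above the separated molecules at B3LYP-D3(BJ)/def2-SVP in the gas phase on the substituted carbon to carbonyl carbon path, 9.5 kcal/mol, is higher than that on the unsubstituted carbon to carbonyl carbon path, 6.7 kcal/mol.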